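`c1(ccc(Cl)cc1)NC(C([NH:7][CH:6]1[CH2:3][CH2:4][N:1](C(=S)N)[CH2:2][CH2:5]1)=O)=O`

The six ring atoms N1, C2, C5, C6, C3 and C4 carry the motion in `c1(ccc(Cl)cc1)NC(C([NH:7][CH:6]1[CH2:3][CH2:4][N:1](C(=S)N)[CH2:2][CH2:5]1)=O)=O`. N1 bears a thiocarbonyl carbon that also holds an amino group, and together these form a thiourea. C6, at the opposite corner of the ring, bears N7, which starts an oxalamide chain: two adjacent carbonyl groups link N7 to a second amide nitrogen, and that nitrogen holds a phenyl ring with chlorine at the para position. The step is a piperidine ring moving out of its chair. The chair is the one in which N7 on C6 is equatorial. The neural network potential OrbMol v2 supplied both energies and geometries.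

The forecaster began from the plain six-membered carbocycle, where leaving the chair passes through a half-chair-like region of nearly eclipsed bonds and relaxes into a twist-boat that retains some torsional and flagpole-type strain. It then judged N1 nearly flat, its lone pair delocalised into the carbon-sulfur double bond, which eased the ring torsions at that corner and spared the substituent axial-type clashes, and it took this as grounds for a slightly lower barrier than in the carbocycle. Against that gain it set the amino group and sulfur of the thiourea, which press on the hydrogens of C2 and C4 and might press harder as the ring twisted, cancelling part of the benefit. At C6 it saw no axial penalty to lose, and it gave the oxalamide nitrogen a roughly pseudo-equatorial site in the twist-boat at a small cost. It also considered that the folded form could bring an amino hydrogen toward a carbonyl oxygen, yet the groups lay across the ring and were long, so it allowed this little stabilisation of the end form, if any. On these grounds it committed to a barrier a little under the carbocycle's and to a twist-boat lying clearly above the chair.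

The calculated path crosses one saddle point. The two minima are a chair and a twist-boat. The potential was fitted to ωB97M-V/def2-TZVPD. Two geometric readings trace the path. The ring's puckering amplitude is 0.58 Å in the chair, 0.61 Å at the saddle point and 0.76 Å in the twist-boat. The sum of the three bond angles at N1 moves from about 355° through 360° at the saddle to about 360°. Gas-phase electronic energy is meant, measured from the starting minimum. The calculation shows a barrier of 6.2 kcal/mol. The barrier rests on one initial conformer. The guess for the barrier, 10.3 kcal/mol, ended up 4.1 kcal/mol too high. The step ends 3.2 kcal/mol above its start and leaves a return barrier of 3.0 kcal/mol. On the end minus the start the forecaster offered 5.0 kcal/mol, which is 1.8 kcal/mol too high. The step ends before the inverted chair, which was not computed.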